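The groups on and next to the reacting atoms can be read from the drawing: `COC(=O)[C@@:7]12[CH:10]=[CH:5][C@@H:4]([C:3](=O)[O:11]1)[C:2](C(C)=O)=[CH:8]2>>COC(=O)[c:7]1[cH:10][cH:5][cH:4][c:2](C(C)=O)[cH:8]1.O=[C:3]=[O:11]`. The step drawn here, read from left to right, is a retro-Diels-Alder loss of carbon dioxide from the bicyclic adduct of a 2-pyrone and an alkyne. The methyl ester group sits on C7, a bridgehead carbon with no hydrogen, which is bonded to O11, C10 and C8. C4, the other bridgehead, carries one hydrogen and is bonded to C3, C5 and C2. Three bridges of two atoms each join C7 and C4: the lactone bridge C3-O11, in which C3 also bears the carbonyl oxygen, and the two alkene bridges C5-C10 and C2-C8. The acetyl group sits on C2, next to C4, while C8, next to C7, carries a hydrogen. Two bonds break, C4-C3 and C7-O11, and they are the bonds that tie the lactone bridge to the bridgeheads. C3 and O11 leave as carbon dioxide, in which C3-O11 rises to a double bond. The six carbons C7, C10, C5, C4, C2 and C8 make up the benzene ring of the product, in which C8 stands between the two ring carbons that bear the ester and acetyl groups. C4-C5, C4-C2, C10-C7 and C7-C8, drawn single in the adduct, gain double-bond character in that ring, and C5-C10 and C2-C8, drawn double in the adduct, become bonds of the same ring. Every barrier is taken from the reactant at its lowest located minimum; the barriers told here are electronic energies, all at B3LYP-D3(BJ)/def2-SVP; a solvent model enters by single points alone, on the geometries optimised in the gas phase. For this step the calculation gives a barrier of 13.3 kcal/mol in the gas phase and of 12.3 kcal/mol in a conductor-like polarizable continuum model of acetonitrile; the shift with the change of medium is -1.0 kcal/mol. Across the 367 steps counted in this class, eight of ten shifts lie from -1.8 kcal/mol to -0.2 kcal/mol, around a median of -1.0 kcal/mol; this step belongs to those counted and lies within that span. Should a further step of the class come up, the barrier in the conductor-like model of acetonitrile is estimated as the one in the gas phase less 1.0 kcal/mol; the margin on that is 0.8 kcal/mol, the span's greatest distance from the median; such a margin leaves the continuum model's own error aside; more than half of the median shift is margin here (0.8 kcal/mol of 1.0 kcal/mol): the direction carries to a further step, the size much less so. Put to this step, the rule gives 13.3 kcal/mol less 1.0 kcal/mol, or 12.3 kcal/mol: to the tenth the barrier computed in the conductor-like model of acetonitrile; without the 1.0 kcal/mol of the rule the gap is 1.0 kcal/mol.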